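Study notes, one radical step, drawn as `c1cc(ccc1)C(=O)N1CCc2cc(NS([CH:8]=[CH2:1])(=O)=O)ccc2C1.C[CH:3]C>>S(Nc1cc2CCN(Cc2cc1)C(=O)c1ccccc1)(=O)([CH:8][CH2:1][CH:3](C)C)=O`

Start with the alkene. C8 carries the sulfonyl group and one hydrogen, and C1 is the methylene end, with nothing on it but hydrogens. The sulfur also holds a nitrogen bearing one hydrogen, and that nitrogen is attached to a benzene ring. Fused to the benzene ring is a six-membered ring whose own nitrogen carries a benzoyl group. All of that is remote from C1 as drawn. The other partner is the isopropyl radical: C3 is the radical carbon, with two methyl groups and one hydrogen on it.

What happens here is an addition of a carbon radical at the methylene carbon of an alkene that bears a sulfonyl group.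

Bookkeeping from the drawing: C1-C3 forms. C1-C8 turns into a single bond. In the product the radical carbon is C8, directly bonded to sulfur, and C3 has become an ordinary carbon with three carbon neighbours.

Open questions for the structures: how far apart are C1 and C3 at the saddle point? How much has the alkene bond stretched there?

The transition state shows a C1-C3 length of 2.27 Å in the transition state and C1-C8 at 1.35 Å at the saddle point. For the alkene bond, compare C1-C8 at 1.32 Å in the path's first minimum. On the other side stand C1-C3 at 1.55 Å at the product end of the path and C1-C8 at 1.48 Å at the path's end.

Open questions for the energies: how large is the barrier, and where does the step finish?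

A note on the numbers: gas-phase free energy (1 atm, 298 K, Grimme's treatment of low modes) is meant, counted from the complex of the two partners. Both geometries and energies were computed with OrbMol v2, a neural network potential. This addition has a 7.3 kcal/mol barrier. Its balance comes to a -18.3 kcal/mol reaction energy, from start to end of the path. The start is one located arrangement of the partners, in one conformer, which need not be the lowest. The potential approximates ωB97M-V with def2-TZVPD.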